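`C/[N+:4]([CH2-:5])=[CH:2]\[C:7](C)=O.Br[C:8]#[CH:6]`

An acetyl group sits on C2 of the ylide, with C7 as its carbonyl carbon, and a methyl group sits on N4; C2 also carries one hydrogen, and N4 is joined to it by a double bond. On the alkyne, bromine sits on C8 and hydrogen on C6, as the reaction shows: `C/[N+:4]([CH2-:5])=[CH:2]\[C:7](C)=O.Br[C:8]#[CH:6]>>C[N:4]1[CH2:5][CH:6]=[C:8](Br)[C@@H:2]1[C:7](C)=O`. As drawn, from left to right, this step is a 1,3-dipolar cycloaddition of an azomethine ylide to an alkyne. Formally N4 carries a positive charge and its neighbour, the methylene end C5, a negative one; the product is drawn with neither charge. Two bonds form: C2-C8 links the acetyl-bearing carbon of the ylide to the bromine-bearing carbon of the alkyne, and C5-C6 links the methylene end to the alkyne carbon with the hydrogen. No connection between two atoms is gone from the drawing, and no atom leaves. The triple bond C8-C6 is a double bond in the product, and the carbon-nitrogen double bond of the ylide is a single bond there. The product is one molecule, a five-membered ring of one nitrogen and four carbons, in the sequence N4, C5, C6, C8, C2. In it C2 is a stereocentre, with hydrogen, the acetyl group, N4 and C8 as its four different substituents. The energies are electronic, in the gas phase; each reaction energy is taken between the separate, relaxed molecules of the two sides; both levels are run on one set of geometries, from B3LYP-D3(BJ)/def2-SVP. At B3LYP-D3(BJ)/def2-SVP this step's reaction energy is -77.5 kcal/mol; at B3LYP-D3(BJ)/def2-TZVP it is -71.2 kcal/mol: a shift of +6.3 kcal/mol. Over 482 counted steps of this class, shifts run from +5.8 kcal/mol to +8.2 kcal/mol in eight cases of ten, with a median of +7.2 kcal/mol; this step, one of those counted, lies inside that span. Given a further step of the class, the estimate of the reaction energy at B3LYP-D3(BJ)/def2-TZVP is the value at B3LYP-D3(BJ)/def2-SVP plus 7.2 kcal/mol, usually to within 1.4 kcal/mol, as far as that span reaches from the median; the margin is on the shift between the two levels alone, not on how accurate either level is. This step by the rule: -77.5 kcal/mol plus 7.2 kcal/mol comes to -70.3 kcal/mol; the value computed at B3LYP-D3(BJ)/def2-TZVP is -71.2 kcal/mol; the difference, 0.9 kcal/mol, is inside the margin.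

How often such an estimate holds was counted on some computed cases of the class; for further cases it may hold less often.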